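A methyl group on each alkene carbon, and a difluoromethyl group with one hydrogen on the saturated ring carbon: those are the substituents of the ketone on the left of `C[C:6]1=[C:2](C)[C@H:5](C(F)F)[C:3]1=O>>C[C:6](/[C:2](C)=[CH:5]/C(F)F)=[C:3]=O`. The ring has four carbons, and the compound is a cyclobutenone. Going round it, C3 is the carbonyl carbon, C5 is the saturated carbon, and C2 and C6 are the two alkene carbons, each with its methyl group. C5 is bonded to C3 and to C2, and C6 is bonded to C2 and to C3. The carbonyl carbon therefore has the stereocentre on one side and a methyl-bearing alkene carbon on the other.

Now the right side of the arrow. The ring is gone and the product is an open chain. Every atom of the ketone is still there, so this is an isomerisation with no partner and no leaving group. C3-C5 breaks, and no new bond forms between atoms that were apart. C3-C6 rises to a double bond, and with the oxygen still on C3 that makes the ketene end. C2-C5 rises to a double bond, and C6-C2 drops to a single bond. In the product, C6 carries its methyl group and is bonded to C2 and C3, and C2 carries its methyl group and is bonded to C5. The hydrogen and the difluoromethyl group stay on C5, which is a stereocentre on the left and an alkene carbon on the right. The new double bond is drawn with the difluoromethyl group trans to C6. The result is a ketene with an alkene attached, made from a ring ketone by breaking one bond.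

How high is the barrier to that ring opening?

Energies are electronic, at B3LYP-D3(BJ)/def2-SVP; the barrier is counted from the minimum at the reactant end of the path; each number in a solvent rests on single points at the gas-phase geometries and is set against the gas phase; 0.5 kcal/mol or less counts as about the same. The calculation gives the ring opening a barrier of 27.2 kcal/mol in the gas phase. With the conductor-like model, acetonitrile raises the barrier by 1.3 kcal/mol; toluene raises it by 0.7 kcal/mol. With SMD, acetonitrile raises the barrier by 1.6 kcal/mol; toluene raises it by 1.2 kcal/mol. The conductor-like model and SMD lie within 0.5 kcal/mol of each other in the barrier, for each solvent. The charges are IAO charges. The labelled atoms are the ring carbons C2, C3, C5 and C6 of the ketone as drawn: C3-C5 breaks, C3-C6 and C2-C5 rise to double bonds, and C6-C2 drops to a single bond. The labelled atoms bear 0.24 e more charge, whatever its sign, at the transition state than at the reactant end of the path. Take 100 steps computed alike whose labelled atoms bear over 0.10 e more charge, signs aside, at the transition state: acetonitrile in the conductor-like model lowers the barrier in 64 of them, leaves it about the same in 20 and raises it in 16; this step is among the 16 with the higher barrier; in SMD acetonitrile raises this step's barrier.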